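Question: how high is the barrier, and what does the transition state look like, when a formamide adds across the double bond of an enamine in the step `C/[CH:9]=[CH:8]/N.C[NH:6][CH:5]=O>>C[CH:9]([CH:8](N)[CH:5]=O)[NH:6]C`?

On seeing the structures, the forecaster thought of a four-centre exchange in which the reacting atoms close a ring of four atoms. It reasoned that an arrangement of this kind would be intrinsically disfavoured and should carry a very high barrier. The forecaster argued that the substituents would make things worse. The amide bond N6-C5 was thought to be strengthened by the interplay of the nitrogen lone pair with the carbonyl group, so that cleaving it should be costly. The forecaster assumed that the carbonyl oxygen would give no help, since it was thought to stay outside the reacting ring. The forecaster pictured the enamine as polarised, with C9 expected to be the electron-rich end and C8 the electron-poor end. It reasoned that joining the formyl carbon C5 to C8 and the nitrogen N6 to C9 would run against the natural polarity of both molecules. The forecaster concluded that no charge-separated shortcut would be open, so that the change should proceed synchronously with small help from charge stabilisation. That reasoning led the forecaster to expect a barrier beyond anything useful.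

For the geometry, the forecaster reasoned that the new carbon-carbon bond in such a tight ring should be longer than a full bond yet should stay inside the distance of mere contact. The amide bond was expected to be stretched a good way from its short starting length, substantially broken but not yet free. With one bond partly made, another partly broken and the alkene partly converted, the forecaster judged that the transition state should sit in the middle of the path.

Now the structures themselves and the calculation. To fix the names, partner A is `C[NH:6][CH:5]=O`, which bears C5 and N6, and partner B is `C/[CH:9]=[CH:8]/N`, which bears C8 and C9. As drawn, C5-C8 forms, N6-C9 forms and N6-C5 breaks, and C8-C9 drops to a single bond.

The geometry of the saddle point comes next, beginning with the carbon-carbon contact. The optimised structure has C5-C8 measuring 1.84 Å at the transition state, against C5-C8 measuring 1.52 Å at the product end of the path. On this distance, the blind forecast of 2.05 Å for C5-C8 at the transition state is 0.21 Å longer than the calculated value. The amide bond starts with N6-C5 measuring 1.35 Å at the reactant end of the path, and the saddle point shows N6-C5 measuring 1.56 Å at the transition state. The forecast of 1.88 Å for N6-C5 is 0.32 Å longer than the calculated value. The remaining contact of the ring appears with N6-C9 measuring 2.04 Å.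

How far have the bonds come? A word on terms is needed here: by bond order is meant the Wiberg bond order in the IAO basis, by charge the IAO charge, at B3LYP-D3(BJ)/def2-SVP. In these terms C5-C8 has made 57% of its change in bond order at the transition state, while N6-C9 has made 38% of its change in bond order. For the amide bond, N6-C5 has made 37% of its change in bond order. Over the ring, on average the three forming and breaking bonds stand at 44% of their change in bond order. As to where on the path the saddle point lies, the blind forecast that the transition state would be central holds: the saddle point is central.

The charge moved between the two molecules can also be read: partner A has taken up 0.18 e of charge at the transition state.

There remains the energy. As a convention, what follows is electronic energy at ωB97M-V/def2-TZVP on geometries from B3LYP-D3(BJ)/def2-SVP in the gas phase wherever nothing else is named, with each barrier counted from the complex of the two partners. The geometry level itself yields a barrier of 63.4 kcal/mol in electronic energy above the complex of the two partners at B3LYP-D3(BJ)/def2-SVP in the gas phase. A second functional returns a barrier of 63.8 kcal/mol in electronic energy above the complex of the two partners at M06-2X/def2-TZVP//B3LYP-D3(BJ)/def2-SVP in the gas phase. The calculation finally arrives at a barrier of 62.9 kcal/mol in electronic energy above the complex of the two partners at ωB97M-V/def2-TZVP//B3LYP-D3(BJ)/def2-SVP in the gas phase. Regarding the height of the climb, the blind forecast of 60.0 kcal/mol for the barrier in electronic energy above the complex of the two partners at ωB97M-V/def2-TZVP//B3LYP-D3(BJ)/def2-SVP in the gas phase lies 2.9 kcal/mol under the calculated value.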